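`N#CC[C:8]#[N+:4][S-:1].c1csc([CH:9]=[O:2])c1`

Bonds to make, C8-C9 and S1-O2; bonds to break, none: `N#CC[C:8]#[N+:4][S-:1].c1csc([CH:9]=[O:2])c1>>N#CC[C:8]1=[N:4][S:1][O:2][C@@H:9]1c1cccs1`.

As drawn, from left to right, this step is a 1,3-dipolar cycloaddition of a nitrile sulfide to a carbonyl group. This way round is one of two ways in which these two partners could add; calculation alone does not settle which way such partners take in an experiment.

The nitrile sulfide has a cyanomethyl group on C8, a triple bond from C8 to N4, and S1 bonded to N4. N4 carries the formal plus charge and S1 the formal minus; the product carries neither. The other partner is an aldehyde of thiophene. Its formyl carbon C9 holds one hydrogen and the double bond to O2, and it is attached to the thiophene ring at the position next to the ring sulfur. C8-C9 joins the nitrile sulfide's carbon to the formyl carbon, and S1-O2 closes a five-membered ring of C8, N4, S1, O2 and C9. C9-O2 drops to a single bond. C8-N4 is drawn triple on the left and double on the right. In the product C9 is a stereocentre, drawn with one configuration and bearing hydrogen, O2, C8 and the thiophene ring.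

Barriers are told in electronic energy, at B3LYP-D3(BJ)/def2-SVP; a barrier is counted from the separated molecules; the geometries are those optimised in the gas phase, and a solvent model enters by single-point energies on them. In the gas phase this step's barrier is 11.8 kcal/mol; in a conductor-like polarizable continuum model of toluene it is 13.9 kcal/mol, and the shift is +2.1 kcal/mol. In the class as counted, 52 steps, this change of medium moves the barrier by +1.9 kcal/mol in the median; +1.2 kcal/mol to +2.7 kcal/mol covers eight of ten steps; this step, itself not counted, lies within that span; most steps that come with a remark of their own, like the one given above, were kept out of such counts. With a further step of the class in view, the barrier in the conductor-like model of toluene is estimated as the one in the gas phase plus 1.9 kcal/mol; the margin on that is 0.8 kcal/mol, the span's greatest distance from the median; no error of a continuum model is in that margin, only the spread of the shift. For the step at hand, 11.8 kcal/mol plus 1.9 kcal/mol gives 13.7 kcal/mol, and the calculation in the conductor-like model of toluene has 13.9 kcal/mol, and that leaves 0.2 kcal/mol, inside the margin; the barrier in the gas phase, left as it is, lies 2.1 kcal/mol from the value computed in the conductor-like model of toluene.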